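`N#C[CH2:3][C:6](=O)[N:8]=[N+:5]=[N-:7]`

I start with the drawing. C6 is a carbonyl carbon. Besides its oxygen it has two neighbours: the methylene carbon C3 and the nitrogen N8. C3 has the cyano group on it. N8 heads a chain of three nitrogens, N8, N5 and N7, with the formal positive charge on N5 and the formal negative charge on N7. I write the step out: `N#C[CH2:3][C:6](=O)[N:8]=[N+:5]=[N-:7]>>N#C[CH2:3][N:8]=[C:6]=O.[N:5]#[N:7]`. Now I read the changes off the two sides. C3-C6 breaks. C3-N8 forms. N8-N5 breaks. C6-N8 rises to a double bond. N5-N7 rises to a triple bond. So the methylene carbon leaves C6 and ends up on N8, and the outer two nitrogens leave as a molecule of their own.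

The step drawn here, read from left to right, is a Curtius rearrangement.

Two questions stay open. How high is the barrier of this step? And how far do the barrier and the reaction energy differ from level to level?

The saddle point and the minima on both sides were optimised at B3LYP-D3(BJ)/def2-SVP. Every other level I use is a single point on those geometries.

I take the geometry's own level now. The level is B3LYP-D3(BJ)/def2-SVP in the gas phase and the energies are given in electronic energy, unless something else is named; a barrier is counted from the reactant at its lowest located minimum. For this step the calculation gives a barrier in electronic energy above the reactant at its lowest located minimum at B3LYP-D3(BJ)/def2-SVP in the gas phase that comes to 37.4 kcal/mol. For the whole reaction I note a -41.2 kcal/mol reaction energy in electronic energy between the separate, relaxed molecules of the two sides at B3LYP-D3(BJ)/def2-SVP in the gas phase.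

I change the basis set next and keep the rest. That single point brings a barrier in electronic energy above the reactant at its lowest located minimum at B3LYP-D3(BJ)/6-31G(d)//B3LYP-D3(BJ)/def2-SVP in the gas phase that comes to 32.4 kcal/mol. Its counterpart for the whole reaction is a -42.2 kcal/mol reaction energy in electronic energy between the separate, relaxed molecules of the two sides at B3LYP-D3(BJ)/6-31G(d)//B3LYP-D3(BJ)/def2-SVP in the gas phase. Set against where I began, in electronic energy in the gas phase, the change from B3LYP-D3(BJ)/def2-SVP to B3LYP-D3(BJ)/6-31G(d)//B3LYP-D3(BJ)/def2-SVP lowers the barrier, counted from the reactant at its lowest located minimum, by 5.0 kcal/mol.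

Now I change the functional and stay on that basis set. I write down a barrier in electronic energy above the reactant at its lowest located minimum at M06-2X/6-31G(d)//B3LYP-D3(BJ)/def2-SVP in the gas phase that comes to 34.1 kcal/mol. The reaction comes out with a -46.5 kcal/mol reaction energy in electronic energy between the separate, relaxed molecules of the two sides at M06-2X/6-31G(d)//B3LYP-D3(BJ)/def2-SVP in the gas phase. As for the shift, in electronic energy in the gas phase, the change from B3LYP-D3(BJ)/def2-SVP to M06-2X/6-31G(d)//B3LYP-D3(BJ)/def2-SVP lowers the barrier, counted from the reactant at its lowest located minimum, by 3.2 kcal/mol.

I move on to another basis set with this second functional. This single point yields a barrier in electronic energy above the reactant at its lowest located minimum at M06-2X/def2-TZVP//B3LYP-D3(BJ)/def2-SVP in the gas phase that comes to 32.8 kcal/mol. For the two sides I get a -50.0 kcal/mol reaction energy in electronic energy between the separate, relaxed molecules of the two sides at M06-2X/def2-TZVP//B3LYP-D3(BJ)/def2-SVP in the gas phase. I check the shift again, and in electronic energy in the gas phase, the change from B3LYP-D3(BJ)/def2-SVP to M06-2X/def2-TZVP//B3LYP-D3(BJ)/def2-SVP lowers the barrier, counted from the reactant at its lowest located minimum, by 4.5 kcal/mol.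

One more basis set remains for the second functional. Here I find a barrier in electronic energy above the reactant at its lowest located minimum at M06-2X/6-311+G(d,p)//B3LYP-D3(BJ)/def2-SVP in the gas phase that comes to 31.4 kcal/mol. The reaction stands at a -50.7 kcal/mol reaction energy in electronic energy between the separate, relaxed molecules of the two sides at M06-2X/6-311+G(d,p)//B3LYP-D3(BJ)/def2-SVP in the gas phase. Once more I set this beside my starting point: in electronic energy in the gas phase, the change from B3LYP-D3(BJ)/def2-SVP to M06-2X/6-311+G(d,p)//B3LYP-D3(BJ)/def2-SVP lowers the barrier, counted from the reactant at its lowest located minimum, by 5.9 kcal/mol.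

The last level on my way brings a third functional. It gives a barrier in electronic energy above the reactant at its lowest located minimum at ωB97X-D/def2-SVP//B3LYP-D3(BJ)/def2-SVP in the gas phase that comes to 40.3 kcal/mol. The reaction carries a -43.4 kcal/mol reaction energy in electronic energy between the separate, relaxed molecules of the two sides at ωB97X-D/def2-SVP//B3LYP-D3(BJ)/def2-SVP in the gas phase. I close the round with the shift: in electronic energy in the gas phase, the change from B3LYP-D3(BJ)/def2-SVP to ωB97X-D/def2-SVP//B3LYP-D3(BJ)/def2-SVP raises the barrier, counted from the reactant at its lowest located minimum, by 2.9 kcal/mol.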